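How close can someone get to the transition state of this step from the structures alone?

Start with what the forecaster could see: the drawn structures, the two bonds that form, the level and the medium. What it could not see was any number from the calculation. Let us look at the same drawing: `C[N:7]=[N+:3]=[N-:6].CC(=O)[C:2]#[CH:9]>>CC(=O)[c:2]1[n:7](C)[n:3][n:6][cH:9]1`. As drawn, from left to right, this step is a 1,3-dipolar cycloaddition of an azide to an alkyne. Partner A is `C[N:7]=[N+:3]=[N-:6]`, which bears N3, N6 and N7, and partner B is `[CH:9]#[C:2]C(C)=O`, which bears C2 and C9.

Read the drawing atom by atom with me. Partner A is a chain of three nitrogens with a methyl group on N7. N3 stands in the middle of the chain with a formal positive charge, and N6 stands at the end with a formal negative charge. Partner B has a carbon-carbon triple bond, C2-C9, with an acetyl group on C2 and a hydrogen on C9. Two bonds form, N7-C2 and N6-C9, and nothing is drawn as breaking. Walk round the product ring and you meet C2, N7, N3, N6, C9 and then C2 again. The methyl group and the acetyl group stand on neighbouring ring atoms. The product ring has five members, three nitrogens and two carbons.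

Now follow the forecaster's reasoning. The forecaster reasoned that the acetyl group on C2 would pull down the empty orbital of the alkyne. It expected that orbital to have its larger lobe on C9. It mistakenly expected the filled orbital of the azide to have its largest lobe on N6, whereas in an azide that lobe lies on the substituted nitrogen, here N7. On that mistaken premise, the pairing of N6 with C9 should be the well matched one. The forecaster judged N7-C2 to be the weaker pairing because of the methyl group and the acetyl group side by side. N6-C9 should therefore be the shorter of the two bonds at the transition state, and N7-C2 should be the longer. The forecaster expected the acetyl group to keep the barrier down, and it expected the placement beside the methyl-bearing nitrogen to add some cost. The forecaster pictured a transition state in the middle of the path, near neither end.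

Now to the calculation, one item at a time, beginning with the forming bonds. The optimised structure has N6-C9 measuring 2.07 Å at the transition state. The forecast of 2.12 Å for N6-C9 came out 0.05 Å too long, which counts as a hit. The second new bond appears as N7-C2 measuring 2.22 Å. The forecast of 2.30 Å for N7-C2 came out 0.08 Å too long, which counts as a hit. For scale, the finished ring has N6-C9 measuring 1.35 Å at the product end of the path and N7-C2 measuring 1.37 Å.

A length is one measure of a bond, and bond order is another. The bond orders are of Wiberg's kind, in the IAO basis and the charges are IAO charges, at B3LYP-D3(BJ)/def2-SVP. The saddle point carries an N6-C9 bond order of 0.36 at the transition state and an N7-C2 bond order of 0.26. Inside the partners stand an N3-N6 bond order of 2.10 and a C2-C9 bond order of 2.48. How far along is that? N6-C9 has made 25% of its change in bond order, and N7-C2 has made 21% of its change in bond order. On average the two forming bonds stand at 23% of their change in bond order. The blind forecast that the transition state would be central does not hold: the saddle point is early. The path runs in one stage.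

Next, look at the electrons passing between the molecules. Partner A has given up 0.06 e of charge at the transition state, and partner B has taken up 0.06 e of charge at the transition state. Among the frontier orbitals, the gap from the HOMO of partner A to the LUMO of partner B at B3LYP-D3(BJ)/def2-SVP, 5.2 eV, is smaller than the gap from the HOMO of partner B to the LUMO of partner A at B3LYP-D3(BJ)/def2-SVP, 6.7 eV.

Now the energy. The setting, unless another is named: electronic energy, ωB97M-V/def2-TZVP//B3LYP-D3(BJ)/def2-SVP, the gas phase, with a barrier measured from the separated molecules. Bending the two molecules into their saddle-point shapes has a price, and here the electronic distortion energy of partner A at B3LYP-D3(BJ)/def2-SVP in the gas phase, 19.2 kcal/mol, is larger than that of partner B, 7.2 kcal/mol. The 19.2 kcal/mol of electronic energy to distort partner A, the 7.2 kcal/mol of electronic energy to distort partner B and the electronic interaction energy of -16.4 kcal/mol between them add up to the barrier of 10.0 kcal/mol in electronic energy above the separated molecules at B3LYP-D3(BJ)/def2-SVP in the gas phase. A continuum medium can be tried as well: going from the gas phase to the SMD (solvation model based on density) continuum model of acetonitrile at B3LYP-D3(BJ)/def2-SVP, in electronic energy, raises the barrier, counted from the separated molecules, by 1.8 kcal/mol. Over the whole step, the calculation arrives at a reaction energy of -80.9 kcal/mol at ωB97M-V/def2-TZVP//B3LYP-D3(BJ)/def2-SVP in the gas phase, in electronic energy, between the separate, relaxed molecules of the two sides.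

That leaves the height of the barrier across the methods. Keeping the structures of the saddle point and of the minima on both sides as B3LYP-D3(BJ)/def2-SVP gave them, the barrier in electronic energy above the separated molecules in the gas phase is 10.0 kcal/mol at B3LYP-D3(BJ)/def2-SVP, 12.5 kcal/mol at PBE0-D3(BJ)/def2-TZVP, 15.7 kcal/mol at ωB97X-D/6-311+G(d,p), 13.9 kcal/mol at ωB97X-D/def2-SVP and 15.7 kcal/mol at ωB97M-V/def2-TZVP. The blind forecast of 21.0 kcal/mol for the barrier in electronic energy above the separated molecules at ωB97M-V/def2-TZVP//B3LYP-D3(BJ)/def2-SVP in the gas phase came out 5.3 kcal/mol too high.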